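Notes to self on this step, starting from what the drawings show. The enol `C/[CH:4]=[CH:3]\O` has a hydroxyl group on C3 and a methyl group on C4, and these two carbons share the double bond. The amidine `[H]/N=[C:8](\C)[NH2:9]` has C8 in the middle, carrying a methyl group, the imine nitrogen and the amino nitrogen N9. In the product `[H]/N=[C:8](\C)[C@H:3](O)[C@H:4](C)[NH2:9]` the carbon C8 sits on C3 and the amino group sits on C4. The labelled reaction is `C/[CH:4]=[CH:3]\O.[H]/N=[C:8](\C)[NH2:9]>>[H]/N=[C:8](\C)[C@H:3](O)[C@H:4](C)[NH2:9]`. Read bond by bond: C8-C3 forms, N9-C4 forms, C8-N9 breaks. C3-C4 drops to a single bond. No hydrogen changes its place, and the imine group on C8 is drawn the same on both sides. The four reacting atoms C3, C4, N9 and C8 make a ring of four atoms at the transition state.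

What would one expect from the structures alone? The forecaster reasoned that the polarity of the two partners is mismatched, with the nitrogen going to the carbon that would rather meet an electrophile. It argued that the charges developing on the way would sit on the wrong atoms. The forecaster thought that the small cyclic arrangement and the loss of the amidine's delocalisation would add to the cost, so a very costly climb was expected. On the sequence, the forecaster judged C8 to be the most electrophilic site, so C8-C3 should change before C8-N9 stretches. The forecaster pictured a charge-separated region behind the saddle, so the descent should come in two stages. The forecaster assumed that making and breaking are roughly balanced, so the saddle should lie in the middle of the path.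

Now the calculation, with two conventions to fix. For all that follows, energies are given in electronic energy at B3LYP-D3(BJ)/def2-SVP in the gas phase, unless something else is named, and a barrier is counted from the complex of the two partners. Also, bond orders are Wiberg bond orders in the IAO basis.

Start at the reactant end of the stretch and look at the two gaps across the four-atom ring and at the amidine bond: at 1% of the stretch of the path in which the bonds change the electronic energy at B3LYP-D3(BJ)/def2-SVP in the gas phase is 29.9 kcal/mol above the complex of the two partners, with C8-C3 at 2.50 Å (bond order 0.03), N9-C4 at 2.58 Å (0.01), C8-N9 at 1.40 Å (1.10).

Next question: how high is the top? The path's own level puts the saddle at a barrier of 67.8 kcal/mol in electronic energy above the complex of the two partners at B3LYP-D3(BJ)/def2-SVP in the gas phase. A single-point check on the same geometry comes out as a barrier of 67.9 kcal/mol in electronic energy above the complex of the two partners at ωB97M-V/def2-TZVP//B3LYP-D3(BJ)/def2-SVP in the gas phase. Set against the height, the blind forecast of 52.0 kcal/mol for the barrier in electronic energy above the complex of the two partners at B3LYP-D3(BJ)/def2-SVP in the gas phase lies 15.8 kcal/mol under the calculated value.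

Where on the path does that top sit? The transition state comes at 42% of the stretch of the path in which the bonds change. The blind forecast that the transition state would be central holds: judged by how far the bond changes have come, the transition state is central.

Just beyond the saddle the thing to watch is the same three contacts again, the two new ones and the amidine bond that has to go: at 51% of the stretch of the path in which the bonds change the electronic energy at B3LYP-D3(BJ)/def2-SVP in the gas phase is 64.0 kcal/mol above the complex of the two partners, with C8-C3 at 1.71 Å (bond order 0.72), N9-C4 at 1.87 Å (0.64), C8-N9 at 1.53 Å (0.84).

Which bond moves when? Turning to the sequence: the blind forecast that C8-C3 would change before C8-N9 along the path holds: along the path C8-N9 lags behind C8-C3. For the amino nitrogen's two bonds, along the path C8-N9 lags behind N9-C4.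

Last item, the form of the descent. The blind forecast that the path would run in two stages does not hold: along the path the bonds change in one stage.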